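When this ring closes, how far have its two new bonds come by the time the system reaches the transition state?

The step as drawn is `CCC[C:8]#[N+:6][S-:7].CC/[CH:3]=[N:5]/C>>CCC[C:8]1=[N:6][S:7][C@@H:3](CC)[N:5]1C`. As drawn, from left to right, this step is a 1,3-dipolar cycloaddition of a nitrile sulfide to an imine. Partner A is `CCC[C:8]#[N+:6][S-:7]`, which bears N6, S7 and C8, and partner B is `CC/[CH:3]=[N:5]/C`, which bears C3 and N5.

What must change? Two bonds form: C8-N5 joins the carbon end of partner A to the nitrogen of partner B, and S7-C3 joins the sulfur end of partner A to the carbon of partner B. The product holds a five-membered ring. No bond breaks outright as drawn. C8-N6 is drawn triple on the left and double on the right, and N5-C3 is drawn double on the left and single on the right. What sits around these atoms? A propyl chain stands on C8, an ethyl group and a hydrogen stand on C3, and a methyl group stands on N5. N6 carries the formal positive charge and S7 the formal negative one.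

How long are the two new bonds at the saddle point? The optimised structure has lengths of 2.08 Å for C8-N5 and 2.81 Å for S7-C3 at the transition state. The finished ring has a C8-N5 distance of 1.40 Å at the product end of the path and an S7-C3 distance of 1.86 Å.

How much bonding do those distances carry? Bond orders are Wiberg bond orders in the IAO basis and charges are IAO charges, at B3LYP-D3(BJ)/def2-SVP. The saddle point carries C8-N5 with a bond order of 0.30 at the transition state and S7-C3 with a bond order of 0.20. The two drawn multiple bonds stand at C8-N6 with a bond order of 2.22 and N5-C3 with a bond order of 1.71.

Where does this place the saddle point between the two ends? C8-N5 has covered 26% of the way to its product bond order, and S7-C3 has covered 21% of the way to its product bond order. The two forming bonds have made 24% of their change in bond order on average. This is an early transition state, and the path runs in one stage.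

Which partner gives electrons as the two approach each other? Partner B has given up 0.04 e of charge at the transition state, and partner A has taken up 0.04 e of charge at the transition state.

What does it cost to bend each partner into its shape at the saddle point, and what comes back from their contact? For the energies from here on, here the level is PBE0-D3(BJ)/def2-TZVP//B3LYP-D3(BJ)/def2-SVP in the gas phase, energies are told in free energy (low modes after Grimme, 1 M) and a barrier is measured from the separated molecules, save where something else is named. The electronic distortion energy of partner A at B3LYP-D3(BJ)/def2-SVP in the gas phase, 14.5 kcal/mol, is larger than that of partner B, 5.4 kcal/mol. Set against this cost stands an electronic interaction energy of -20.1 kcal/mol between the two distorted partners at the transition state at B3LYP-D3(BJ)/def2-SVP in the gas phase.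

How high is the barrier that the two molecules have to pass? The climb comes out as a 15.4 kcal/mol barrier in free energy (low modes after Grimme, 1 M) above the separated molecules at PBE0-D3(BJ)/def2-TZVP//B3LYP-D3(BJ)/def2-SVP in the gas phase.

And where does the step end, once the ring is closed? The calculation ends it with a -30.1 kcal/mol reaction energy in free energy (low modes after Grimme, 1 M) between the separate, relaxed molecules of the two sides at PBE0-D3(BJ)/def2-TZVP//B3LYP-D3(BJ)/def2-SVP in the gas phase.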